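The first thought on seeing these structures is of a chain of three atoms meeting a triple bond: `c1ccc([C:6]#[N+:4][CH2-:3])cc1.C1COC([C:5]#[CH:8])O1>>c1ccc([C:6]2=[N:4][CH2:3][CH:8]=[C:5]2C2OCCO2)cc1`. As drawn, from left to right, this step is a 1,3-dipolar cycloaddition of a nitrile ylide to an alkyne. Partner A is `[CH2-:3][N+:4]#[C:6]c1ccccc1`, which bears C3, N4 and C6, and partner B is `[CH:8]#[C:5]C1OCCO1`, which bears C5 and C8. C3 is a methylene carbon with a formal negative charge, N4 carries the formal positive charge, and C6 bears the phenyl ring. C5 bears the cyclic acetal, and C8 is the terminal carbon with its hydrogen. C6-C5 and C3-C8 are the two bonds that form. The product is a five-membered ring with one nitrogen in it, and it keeps the phenyl ring and the acetal ring as substituents.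

The forecaster pictured partner A as a strongly nucleophilic dipole, with its highest occupied orbital concentrated on C3, but was probably mistaken about that orbital, which in such a nitrile ylide is usually taken to be largest on the nitrile carbon, C6. It judged partner B a modest acceptor, with the larger coefficient of its lowest empty orbital on C8. The forecaster concluded that C3 reaching toward C8 should be the main interaction, so that C3-C8 would be the more developed of the two bonds at the transition state. The forecaster reasoned that C6-C5 would trail, since phenyl on C6 and the acetal ring on C5 would get in its way. The forecaster expected C3-C8 to be the shorter of the two and C6-C5 to be clearly stretched. The forecaster thought that bending the dipole toward ring closure should cost little. It also reasoned that C3 would have no group to spread its charge, which would make partner A highly reactive. The barrier above the complex of the two partners was thought to be low. The forecaster also expected an early transition state, with long forming bonds and a dipole only beginning to bend.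

The search ends on a saddle point with a single imaginary frequency of 313i cm-1, and the path runs in one stage. How long are the new bonds there? The bond at the phenyl-bearing carbon stands at C6-C5 at 2.47 Å at the transition state. The forecast of 2.70 Å for C6-C5 came out 0.23 Å too long. The bond at the methylene end stands at C3-C8 at 2.48 Å. The forecast of 2.20 Å for C3-C8 came out 0.28 Å too short. For scale, the two bonds end up as C6-C5 at 1.49 Å at the product end of the path and C3-C8 at 1.50 Å.

For the bonding itself, the charges are IAO charges and the bond orders are of Wiberg's kind, in the IAO basis, at B3LYP-D3(BJ)/def2-SVP. What does the saddle point hold of each new bond? The optimised structure carries a bond order of 0.19 for C6-C5 at the transition state and a bond order of 0.21 for C3-C8. In the same structure, the alkyne and the dipole show a bond order of 2.65 for C5-C8 and a bond order of 1.48 for C3-N4. C6-C5 has made 17% of its change in bond order, and C3-C8 has made 20% of its change in bond order. The two forming bonds have made 19% of their change in bond order on average. C3-C8 and C6-C5 are about equally far along at the transition state, with a synchronicity of 0.94 at the transition state. The blind forecast that the transition state would be early holds: the saddle point is early. Turning to the motion across the saddle point, C6-C5 makes up 25% of the stretching of the two forming bonds in the imaginary mode, and C3-C8 makes up 75% of the stretching of the two forming bonds in the imaginary mode.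

What of the frontier orbitals of the two partners? Partner A offers the HOMO of partner A at -5.4 eV at B3LYP-D3(BJ)/def2-SVP and the LUMO of partner A at -1.6 eV at B3LYP-D3(BJ)/def2-SVP. Partner B offers the HOMO of partner B at -7.3 eV at B3LYP-D3(BJ)/def2-SVP and the LUMO of partner B at 0.6 eV at B3LYP-D3(BJ)/def2-SVP. One pairing across the partners gives a gap of 6.0 eV from the HOMO of partner A to the LUMO of partner B at B3LYP-D3(BJ)/def2-SVP, and the opposite pairing gives a gap of 5.8 eV from the HOMO of partner B to the LUMO of partner A at B3LYP-D3(BJ)/def2-SVP.

Where does the charge go on the way to the saddle point? Partner A has given up 0.11 e of charge at the transition state, and partner B has taken up 0.11 e of charge at the transition state. The path opens with a charge of -0.06 e on C6 at the reactant end of the path and reaches a charge of 0.03 e on C6 at the transition state. At the methylene end the pair reads as a charge of -0.29 e on C3 at the reactant end of the path and a charge of -0.24 e on C3 at the transition state. Partner B starts with a charge of -0.06 e on C5 at the reactant end of the path and comes to a charge of -0.10 e on C5 at the transition state. Its terminal carbon starts with a charge of -0.21 e on C8 at the reactant end of the path and comes to a charge of -0.24 e on C8 at the transition state.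

That leaves the energy of the step. For these figures, what follows is electronic energy at ωB97M-V/def2-TZVP on geometries from B3LYP-D3(BJ)/def2-SVP in the gas phase wherever nothing else is named, with each barrier counted from the complex of the two partners. With the ring closed, the calculation arrives at a reaction energy in electronic energy between the minima at the two ends of the path at ωB97M-V/def2-TZVP//B3LYP-D3(BJ)/def2-SVP in the gas phase that comes to -95.1 kcal/mol. For the climb to the saddle point, it gives a barrier in electronic energy above the complex of the two partners at ωB97M-V/def2-TZVP//B3LYP-D3(BJ)/def2-SVP in the gas phase that comes to 7.8 kcal/mol. The blind forecast of 9.0 kcal/mol for the barrier in electronic energy above the complex of the two partners at ωB97M-V/def2-TZVP//B3LYP-D3(BJ)/def2-SVP in the gas phase came out 1.2 kcal/mol too high, which counts as a hit.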